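Let us start at the board with what is drawn. On the alkene `[CH2:9]=[C:5](C)CC#N`, C5 carries a methyl group and a cyanomethyl group, and C9 is a methylene end. On the azide `N#Cc1cccc([N:4]=[N+:1]=[N-:3])c1`, N4 carries the aryl ring, N1 stands in the middle and N3 is the terminal nitrogen. Here is the whole step for that azide: `N#Cc1cccc([N:4]=[N+:1]=[N-:3])c1.C[C:5](CC#N)=[CH2:9]>>C[C@:5]1(CC#N)[N:4](c2cccc(C#N)c2)[N:1]=[N:3][CH2:9]1`. We see N4-C5 form and N3-C9 form. C5-C9 drops to a single bond, and N4-N1 drops to a single bond. The product `C[C@@:5]1(CC#N)[CH2:9][N:3]=[N:1][N:4]1c1cccc(C#N)c1` has a ring of five atoms: N4, N1, N3, C9 and C5. The aryl ring stays on N4, and the methyl and cyanomethyl groups stay on C5, right next door.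

All four members share this alkene, and the group on N4 is what varies. Let us call the ring carbon bonded to N4 the attachment carbon. In the 3-cyanophenyl azide we have just drawn, the cyano group stands meta to it. Two members carry a single group para to it: chlorine in the 4-chlorophenyl azide `[N-]=[N+]=Nc1ccc(Cl)cc1` and a cyano group in the 4-cyanophenyl azide `N#Cc1ccc(N=[N+]=[N-])cc1`. The pentafluorophenyl azide `[N-]=[N+]=Nc1c(F)c(F)c(F)c(F)c1F` has fluorine on all five remaining ring carbons, two of them ortho to the attachment carbon.

What should we look for in the barriers? The forecaster reasoned that the azide's empty orbital would meet the alkene's filled one. It reasoned that a better acceptor azide would give a lower barrier. The forecaster expected that the pentafluorophenyl azide would be the fastest, with five fluorines withdrawing strongly and two ortho fluorines twisting the ring out of conjugation. The 4-cyanophenyl azide should come next, its para cyano group withdrawing both inductively and through conjugation. The 3-cyanophenyl azide should come third, its meta cyano group withdrawing only inductively. The forecaster expected that the 4-chlorophenyl azide would have the highest barrier of the set, with chlorine the mildest withdrawer.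

Now we want energies, and the setting, unless another is named: electronic energy, ωB97M-V/def2-TZVP//B3LYP-D3(BJ)/def2-SVP, the gas phase, with a barrier measured from the separated molecules.

The blind forecast that the barriers would rise in the order the pentafluorophenyl member, the 4-cyanophenyl member, the 3-cyanophenyl member and the 4-chlorophenyl member holds as far as the calculation tells them apart: in rising order of the barrier in electronic energy above the separated molecules at ωB97M-V/def2-TZVP//B3LYP-D3(BJ)/def2-SVP in the gas phase: the pentafluorophenyl member, 16.9 kcal/mol; the 3-cyanophenyl member, 18.5 kcal/mol, and the 4-chlorophenyl member, 18.8 kcal/mol, and the 4-cyanophenyl member, 19.0 kcal/mol, about the same.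

For the spread we have a range of 2.1 kcal/mol between the lowest and the highest value of the barrier in electronic energy above the separated molecules at ωB97M-V/def2-TZVP//B3LYP-D3(BJ)/def2-SVP in the gas phase in the series. Beside it goes a range of 2.4 kcal/mol between the lowest and the highest value of the barrier in electronic energy above the separated molecules at B3LYP-D3(BJ)/def2-SVP in the gas phase in the series.

Which other quantity changes from member to member? We take the reaction energy.

In rising order of the reaction energy in electronic energy between the separate, relaxed molecules of the two sides at ωB97M-V/def2-TZVP//B3LYP-D3(BJ)/def2-SVP in the gas phase: the pentafluorophenyl member, -32.0 kcal/mol; the 4-chlorophenyl member, -29.0 kcal/mol, and the 3-cyanophenyl member, -28.4 kcal/mol, and the 4-cyanophenyl member, -28.3 kcal/mol, about the same.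

Turning to the bonds, by bond order is meant the Wiberg bond order in the IAO basis, at B3LYP-D3(BJ)/def2-SVP. The transition state is early in all four members. We can go through the four rings in turn. On average the two forming bonds stand at 36% of their change in bond order at the transition state of the 3-cyanophenyl member, and on average the two forming bonds stand at 36% of their change in bond order at the transition state of the 4-chlorophenyl member. Next, on average the two forming bonds stand at 36% of their change in bond order at the transition state of the 4-cyanophenyl member, and on average the two forming bonds stand at 37% of their change in bond order at the transition state of the pentafluorophenyl member. Bond by bond, N4-C5 has made 31% of its change in bond order, and N3-C9 has made 44% of its change in bond order.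

How evenly do the two new bonds change? On the board we write a synchronicity of 0.84 at the transition state of the 3-cyanophenyl member, beside a synchronicity of 0.85 at the transition state of the 4-chlorophenyl member. Then come a synchronicity of 0.83 at the transition state of the 4-cyanophenyl member and a synchronicity of 0.82 at the transition state of the pentafluorophenyl member.

One distance remains for us to write down. The optimised structures have N4-C5 measuring 2.22 Å at the transition state of the 3-cyanophenyl member and N4-C5 measuring 2.21 Å at the transition state of the 4-chlorophenyl member. The remaining pair has N4-C5 measuring 2.22 Å at the transition state of the 4-cyanophenyl member and N4-C5 measuring 2.22 Å at the transition state of the pentafluorophenyl member.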